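Start with the difluoromethyl case as drawn, `C/[C:9](=[CH:1]/[C:2](C(F)F)=[O:4])[O:8][SiH:5](C)C>>C[C:9](/[CH:1]=[C:2](/C(F)F)[O:4][SiH:5](C)C)=[O:8]`, and put the methoxymethyl case next to it, `COC[C:2](=[O:4])/[CH:1]=[C:9](/C)[O:8][SiH:5](C)C>>COC/[C:2]([O:4][SiH:5](C)C)=[CH:1]/[C:9](C)=[O:8]`. In both, a dimethylsilyl group sits on O8, and O8 sits on C9, which also carries a methyl group. C9 is double-bonded to C1. C1 is joined to C2, the carbonyl carbon, with O4 as the carbonyl oxygen. The silicon Si5 changes oxygens: the O4-Si5 bond forms and the O8-Si5 bond breaks. In the same step C2-C1 rises to a double bond, O4-C2 drops to a single bond, C9-O8 rises to a double bond and C1-C9 drops to a single bond. The one thing that differs is the group on C2: difluoromethyl in one member, methoxymethyl in the other. That group stands on an atom whose bonds change, right next to the oxygen that picks up the silicon.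

The forecaster reasoned that the difluoromethyl group would pull electrons hard from its surroundings. It expected the reactant to be held down by a stronger push from the silyloxy end into the carbonyl. It expected O4 to be a poorer donor toward the incoming silicon. It expected the product to be less well conjugated. The forecaster argued that all of this would raise the barrier counted from the reactant. The forecaster judged the methoxymethyl group to be only mildly withdrawing, and it expected O4 to stay essentially unperturbed. The forecaster concluded that the methoxymethyl member would have the lower barrier, and it guessed a figure for the gap.

Barriers are counted from the minimum at the reactant end of the path; unless something else is named they are given in electronic energy, in the gas phase, at ωB97M-V/def2-TZVP//B3LYP-D3(BJ)/def2-SVP. On the two members, the blind forecast that the methoxymethyl member would have the lower barrier holds: the barrier in electronic energy above the minimum at the reactant end of the path at ωB97M-V/def2-TZVP//B3LYP-D3(BJ)/def2-SVP in the gas phase for the difluoromethyl member, 8.6 kcal/mol, is higher than that for the methoxymethyl member, 6.7 kcal/mol. The blind forecast of 2.0 kcal/mol for the gap by which the methoxymethyl member would lie below the other, both barriers taken in electronic energy above the minimum at the reactant end of the path at ωB97M-V/def2-TZVP//B3LYP-D3(BJ)/def2-SVP in the gas phase, came out 0.1 kcal/mol too large, which counts as a hit. Read from one member to the other, the barrier in electronic energy above the minimum at the reactant end of the path at ωB97M-V/def2-TZVP//B3LYP-D3(BJ)/def2-SVP in the gas phase of the difluoromethyl member lies 1.9 kcal/mol above that of the methoxymethyl member.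

Next come the two transition states. The varied group stands on C2, and C2 carries O4. The bond to ask about is O4-Si5, and then O8-Si5 on the other oxygen, along with the charges on the atoms that pass the silicon across. By bond order is meant the Wiberg bond order in the IAO basis, by charge the IAO charge, at B3LYP-D3(BJ)/def2-SVP. The two members are about the same in the share of its change in bond order that O4-Si5 has made, the share of its change in bond order that O8-Si5 has made, the charge on O4, the charge on O8 and the charge on Si5, all at the transition state. Along the path, the transition state is central in both members.

Now to where the step ends: the reaction energy in electronic energy between the minima at the two ends of the path at ωB97M-V/def2-TZVP//B3LYP-D3(BJ)/def2-SVP in the gas phase for the methoxymethyl member, -0.2 kcal/mol, and that for the difluoromethyl member, -0.8 kcal/mol, are about the same.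

The method behind the geometries has its own pair of barriers. In the calculation, the difluoromethyl member has an 8.2 kcal/mol barrier in electronic energy above the minimum at the reactant end of the path at B3LYP-D3(BJ)/def2-SVP in the gas phase for the difluoromethyl member. The methoxymethyl member shows a 6.8 kcal/mol barrier in electronic energy above the minimum at the reactant end of the path at B3LYP-D3(BJ)/def2-SVP in the gas phase for the methoxymethyl member.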